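A: Start with the bonds. In `CO/[CH:9]=[CH:8]/[CH2:1][O:4][C:7](C)=[CH2:5]` one new bond has to close, C5-C9, and one has to break, O4-C1. The product is `CO[C@@H:9]([CH2:5][C:7](C)=[O:4])[CH:8]=[CH2:1]`.

B: Who carries what?

A: C5 is the methylene end of the vinyl ether, attached to C7. C7 holds a methyl group and O4. O4 is linked to C1, a methylene group. C1 is joined to C8, and C8 has a double bond to C9, which bears the methoxy group.

B: And the other four bonds?

A: C7-O4 rises to a double bond, giving the ketone. C1-C8 rises to a double bond, giving the terminal vinyl group. C5-C7 drops to a single bond. C8-C9 drops to a single bond. C9 ends as a stereocentre with four different neighbours.

B: Count the reacting atoms.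

A: C5, C7, O4, C1, C8, C9. At the transition state they form a ring of six atoms, and the optimised structure has it as a boat.

B: Then my questions. Do C5-C9 and O4-C1 change hand in hand, or one after the other? Where on the path does the transition state lie? How high is it?

A: Two conventions are needed to follow the path. On the bonds: by bond order is meant the Wiberg bond order in the IAO basis, by charge the IAO charge. On the energies: barriers are counted from the minimum at the reactant end of the path; unless something else is named they are given in electronic energy, in the gas phase, at B3LYP-D3(BJ)/def2-SVP.

B: Take a point on the climb. What do the ether bond and the gap between the two carbon ends look like there?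

A: In the calculation, at 25% of the stretch of the path in which the bonds change the electronic energy at B3LYP-D3(BJ)/def2-SVP in the gas phase is 25.1 kcal/mol above the minimum at the reactant end of the path, with C5-C9 at 2.61 Å (bond order 0.11), O4-C1 at 1.84 Å (0.57).

B: Now the top. Where is it?

A: The computed path answers that the transition state comes at 42% of the stretch of the path in which the bonds change.

B: And the height?

A: The saddle point stands for a 28.2 kcal/mol barrier in electronic energy above the minimum at the reactant end of the path at B3LYP-D3(BJ)/def2-SVP in the gas phase. A single-point energy on the same geometry yields a 34.1 kcal/mol barrier in electronic energy above the minimum at the reactant end of the path at ωB97M-V/def2-TZVP//B3LYP-D3(BJ)/def2-SVP in the gas phase.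

B: Go past the top. I want to see the same two distances on the product side, with the carbonyl oxygen and C1 parting and the two carbons closing in.

A: On that side, at 76% of the stretch of the path in which the bonds change the electronic energy at B3LYP-D3(BJ)/def2-SVP in the gas phase is 17.2 kcal/mol above the minimum at the reactant end of the path, with C5-C9 at 1.98 Å (bond order 0.69), O4-C1 at 2.40 Å (0.06).

B: Is there any stop in between, a second hump?

A: As for the profile, the path has a single stage.

B: Then the sequence question remains. Which of the two bonds changes ahead of the other?

A: Followed from one end to the other, along the path C5-C9 lags behind O4-C1.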